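What do the two structures of this step carry at their reacting atoms, and which bonds differ between them? The step as drawn is `C[Si](C)(C)C[C:9]#[N+:5][N-:2]/[CH:1]=[N:4]/C>>C[Si](C)(C)C[c:9]1[n:4](C)[cH:1][n:2][n:5]1`; C9 carries a trimethylsilylmethyl group, N4 a methyl group and C1 a single hydrogen. As drawn, from left to right, this step is a ring closure of an N-imidoyl nitrile imine to a 4H-1,2,4-triazole. The reactant is an open chain. Its nitrile imine unit runs from C9 through N5 to N2, with C9-N5 drawn as a triple bond, a formal positive charge on N5 and a formal negative charge on N2. N2 is bonded to C1, and C1 is double-bonded to N4; these atoms make up the imidoyl part. C9 and N4 share no bond in the reactant. The product is a five-membered ring of three nitrogens and two carbons, drawn with no formal charges. Its one new bond is C9-N4, which closes the ring. No bond between labelled atoms is gone. Written with localised bonds, the ring shows three changes of bond order: C9-N5 drops to a double bond, C1-N4 drops to a single bond and N2-C1 rises to a double bond. N4 is now bonded to three carbons: C9, C1 and its methyl carbon. By reaction energy is meant the difference between the reactant and the product, each at its lowest located minimum; the two levels differ in how the energy is computed, not in the structures: the geometries are those of B3LYP-D3(BJ)/def2-SVP; the energies are electronic, in the gas phase. This step's reaction energy is -49.4 kcal/mol at B3LYP-D3(BJ)/def2-SVP and -57.2 kcal/mol at ωB97M-V/def2-TZVP, a shift of -7.8 kcal/mol. Among the 65 steps counted for this class, shifts run from -8.4 kcal/mol to -6.3 kcal/mol in eight cases of ten, with a median of -7.5 kcal/mol; this step is not among those counted; it lies inside that span. On a further step of the class, its reaction energy at B3LYP-D3(BJ)/def2-SVP less 7.5 kcal/mol stands for the one at ωB97M-V/def2-TZVP, usually to within 1.2 kcal/mol (how far that span reaches from its median); that margin is on the change of level alone. Worked on this step, -49.4 kcal/mol less 7.5 kcal/mol makes -56.9 kcal/mol; at ωB97M-V/def2-TZVP the calculation gives -57.2 kcal/mol, 0.3 kcal/mol away, inside the margin; if the 7.5 kcal/mol is left out, the gap comes to 7.8 kcal/mol.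

How often such an estimate holds was counted on some computed cases of the class; for further cases it may hold less often.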